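`C/[C:3]([C:4](=[OH+])[CH:9]=[CH2:1])=[CH:6]\C`

Student: Can you walk me through this step, bond by bond?

Tutor: Start with the bond that has to be made, C1-C6, in the reaction as drawn: `C/[C:3]([C:4](=[OH+])[CH:9]=[CH2:1])=[CH:6]\C>>C[C:3]1=[C:4](O)[CH+:9][CH2:1][C@H:6]1C`. No bond is drawn as broken outright, but two carbon-carbon double bonds are given up: C1-C9 drops to a single bond, and C3-C6 drops to a single bond. The bond from C4 to the oxygen also drops to a single bond, while C3-C4 rises to a double bond. Let us read the reactant `[CH2:1]=[CH:9][C:4](=[OH+])/[C:3](C)=[CH:6]/C` atom by atom. C4 carries the oxygen, which is drawn with a double bond to C4 and with the positive charge. Two arms leave C4. One runs through C9 to the methylene end C1. The other runs through C3, which bears a methyl group, to C6, which bears a methyl group of its own. Walk along the chain and you meet C1, C9, C4, C3 and C6: five atoms in a row, with the oxygen on the middle one. So the two ends of the chain are C1 and C6, and these are the atoms that meet. In the product `C[C:3]1=[C:4](O)[CH+:9][CH2:1][C@H:6]1C`, the oxygen on C4 is a hydroxyl group and the positive charge stands on C9. The methyl groups stay on C3 and on C6. The ring of the product holds five carbon atoms.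

As drawn, from left to right, this step is a Nazarov cyclisation.

The structures take us this far; the energies have to come from the calculation. Unless something else is named, an energy here is an electronic energy at B3LYP-D3(BJ)/def2-SVP in the gas phase, and a barrier is counted from the minimum at the reactant end of the path. The bond orders are of Wiberg's kind, in the IAO basis. The path has a single stage. We follow that path with our eyes on C1 and C6. Where does the transition state lie? The transition state lies at 52% of the stretch of the path in which the bonds change. Judged by how far the bond changes have come, the transition state is early. What do the energy and C1-C6 look like right around that place? At 51% of the stretch of the path in which the bonds change the electronic energy at B3LYP-D3(BJ)/def2-SVP in the gas phase is 14.9 kcal/mol above the minimum at the reactant end of the path, with C1-C6 at 2.15 Å (bond order 0.40). How high is the barrier for this step? The calculation gives a barrier in electronic energy above the minimum at the reactant end of the path at B3LYP-D3(BJ)/def2-SVP in the gas phase that comes to 14.9 kcal/mol. Beside it stands a barrier in electronic energy above the minimum at the reactant end of the path at ωB97M-V/def2-TZVP//B3LYP-D3(BJ)/def2-SVP in the gas phase that comes to 14.8 kcal/mol. Where does C1-C6 reach the middle of its change? C1-C6 reaches half of its change at 59% of the stretch of the path in which the bonds change. Stay with C1-C6 once more, and with the energy. At 98% of the stretch of the path in which the bonds change the electronic energy at B3LYP-D3(BJ)/def2-SVP in the gas phase is 1.6 kcal/mol below the minimum at the reactant end of the path, with C1-C6 at 1.58 Å (bond order 0.93). At 98% of that stretch the path is not yet at its end: the energy there lies 5.6 kcal/mol above the minimum at the product end of the path. The step has a reaction energy of -7.2 kcal/mol in electronic energy between the minima at the two ends of the path at B3LYP-D3(BJ)/def2-SVP in the gas phase.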